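A student asks: how high is the barrier of this step, if one saddle point can be quoted as several different numbers?

Let us begin with the drawn reaction, `CC(C)[C:2]#[N+:8][O-:9].Cl[CH:7]=[CH2:1]>>CC(C)[C:2]1=[N:8][O:9][C@@H:7](Cl)[CH2:1]1`. An isopropyl group sits on C2, and C2 is triple-bonded to N8. N8 carries a formal positive charge, and O9 on N8 carries a formal negative one. On the other partner, a chlorine sits on C7, while C1 is a plain methylene end.

The step drawn here, read from left to right, is a 1,3-dipolar cycloaddition of a nitrile oxide to an alkene.

The new bonds are C2-C1 and O9-C7, and C1-C7 drops to a single bond while C2-N8 drops from a triple to a double bond. The product holds a ring of five atoms with no formal charges, and C7 in that ring still bears the chlorine.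

The forecaster reasoned that the chlorine would neither narrow the orbital gap of the alkene nor offer conjugation, which is probably mistaken, since a chlorine lone pair conjugates weakly with the double bond and narrows that gap a little. It expected a barrier like that of an unactivated alkene and perhaps slightly raised by mild deactivation from the chlorine. The forecaster also expected a strongly exothermic step because two pi bonds would be traded for two sigma bonds and the nitrile oxide would lose its charge separation.

Now we need a number, and a number needs a convention. Unless something else is named, an energy here is an electronic energy at ωB97M-V/def2-TZVP on geometries from B3LYP-D3(BJ)/def2-SVP in the gas phase and a barrier is counted from the separated molecules. With that settled, the calculation arrives at a barrier of 13.9 kcal/mol above the separated molecules, in electronic energy at ωB97M-V/def2-TZVP//B3LYP-D3(BJ)/def2-SVP in the gas phase. For this climb, the blind forecast of 13.0 kcal/mol for the barrier in electronic energy above the separated molecules at ωB97M-V/def2-TZVP//B3LYP-D3(BJ)/def2-SVP in the gas phase turned out 0.9 kcal/mol too low, which counts as a hit.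

Next, ask where the count starts. The two partners can also meet in a complex, and that complex is a second starting point. The same saddle point then has a barrier of 18.3 kcal/mol above the complex of the two partners, in electronic energy at ωB97M-V/def2-TZVP//B3LYP-D3(BJ)/def2-SVP in the gas phase.

Now look at the gap between the two zeros on the level of the geometries alone. Counted from the complex of the two partners the barrier in electronic energy at B3LYP-D3(BJ)/def2-SVP in the gas phase is 6.9 kcal/mol higher than counted from the separated molecules. One caution: in a basis of this size each partner borrows the other's basis functions once the two are close, which lowers the complex and the transition state by a few kcal/mol against the separated molecules (basis-set superposition).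

Let us turn to the method, and keep the structures untouched. One set of structures, the saddle point and the minima on both sides as optimised at B3LYP-D3(BJ)/def2-SVP, gives a barrier in electronic energy above the separated molecules in the gas phase of 9.2 kcal/mol at B3LYP-D3(BJ)/def2-SVP, 7.9 kcal/mol at B3LYP-D3(BJ)/6-31G(d), 14.4 kcal/mol at M06-2X/6-311+G(d,p), 9.2 kcal/mol at PBE0-D3(BJ)/def2-SVP and 13.9 kcal/mol at ωB97M-V/def2-TZVP. Set against the level of the geometries, from B3LYP-D3(BJ)/def2-SVP to B3LYP-D3(BJ)/6-31G(d)//B3LYP-D3(BJ)/def2-SVP the barrier, counted from the separated molecules, falls by 1.3 kcal/mol; both barriers are in electronic energy in the gas phase. In the second comparison, from B3LYP-D3(BJ)/def2-SVP to M06-2X/6-311+G(d,p)//B3LYP-D3(BJ)/def2-SVP the barrier, counted from the separated molecules, rises by 5.2 kcal/mol; both barriers are in electronic energy in the gas phase. For the third method, from B3LYP-D3(BJ)/def2-SVP to PBE0-D3(BJ)/def2-SVP//B3LYP-D3(BJ)/def2-SVP the barrier, counted from the separated molecules, moves by 0.0 kcal/mol: the two values count as about the same; both barriers are in electronic energy in the gas phase.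

That leaves the question of where the step leads. The path closes with a -48.2 kcal/mol reaction energy between the minima at the two ends of the path, in electronic energy at ωB97M-V/def2-TZVP//B3LYP-D3(BJ)/def2-SVP in the gas phase. The geometries' own level gives a -39.8 kcal/mol reaction energy between the minima at the two ends of the path, in electronic energy at B3LYP-D3(BJ)/def2-SVP in the gas phase. The separate molecules give a -52.6 kcal/mol reaction energy between the separate, relaxed molecules of the two sides, in electronic energy at ωB97M-V/def2-TZVP//B3LYP-D3(BJ)/def2-SVP in the gas phase. The blind forecast of -46.0 kcal/mol for the reaction energy in electronic energy between the separate, relaxed molecules of the two sides at ωB97M-V/def2-TZVP//B3LYP-D3(BJ)/def2-SVP in the gas phase turned out 6.6 kcal/mol too high.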